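All four paths start from the same two molecules, the diene `Cl[C:5]1=[CH:1]C[CH:9]=[CH:8]1` and the alkene `N#C/[CH:6]=[CH:2]/Cl`. In the diene a five-membered ring carries a chlorine on C5, and the diene carbons run from C1 through C5 and C8 to C9. In the alkene C6 carries the cyano group and C2 a chlorine. On every path two new carbon-carbon bonds form between the diene ends, C1 and C9, and the alkene carbons. C5-C8 rises to a double bond, while C1-C5, C8-C9 and the alkene bond between C2 and C6 each drop to a single bond. In each case the reacting atoms form a ring of six atoms at the transition state, and the product is a bicyclic chloroalkene with the methylene group as its bridge.

The fork has two branches. One is the pairing of the ends. On the two meta paths the new bonds are C1-C6 and C9-C2, as in `Cl[C:5]1=[CH:1]C[CH:9]=[CH:8]1.N#C/[CH:6]=[CH:2]/Cl>>N#C[C@@H:6]1[C@@H:1]2C[C@@H:9]([CH:8]=[C:5]2Cl)[C@H:2]1Cl`. On the two para paths the new bonds are C1-C2 and C9-C6, as in `Cl[C:5]1=[CH:1]C[CH:9]=[CH:8]1.N#C/[CH:6]=[CH:2]/Cl>>N#C[C@@H:6]1[C@@H:9]2C[C@@H:1]([C:5](Cl)=[CH:8]2)[C@H:2]1Cl`. The other branch is the shape of the transition state, exo or endo, which gives products that differ in configuration at C6 and C2. The exo meta product is `N#C[C@H]1[C@H](Cl)[C@@H]2C=C(Cl)[C@H]1C2`, the exo para product `N#C[C@H]1[C@H](Cl)[C@H]2C[C@@H]1C=C2Cl`, the endo meta product `N#C[C@@H]1[C@@H](Cl)[C@@H]2C=C(Cl)[C@H]1C2` and the endo para product `N#C[C@@H]1[C@@H](Cl)[C@H]2C[C@@H]1C=C2Cl`. Three questions are open. How far have the new bonds come at each saddle point? Do the two of them advance evenly? How high is each barrier from the common zero?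

For the description of the bonding, the charges are IAO charges and the bond orders are of Wiberg's kind, in the IAO basis, at B3LYP-D3(BJ)/def2-SVP. On the exo meta path, on average the two forming bonds stand at 38% of their change in bond order at the transition state of the exo meta path. On the exo para path, on average the two forming bonds stand at 38% of their change in bond order at the transition state of the exo para path. For the endo meta path the analysis is that on average the two forming bonds stand at 38% of their change in bond order at the transition state of the endo meta path, and for the endo para path that on average the two forming bonds stand at 38% of their change in bond order at the transition state of the endo para path. As to position along the path, the transition state is early in all four paths.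

The charges on the alkene carbons show how the four saddle points are polarised. The exo meta saddle point has a charge of -0.20 e on C6 at the transition state of the exo meta path and a charge of -0.13 e on C2. The exo para one has a charge of -0.22 e on C6 at the transition state of the exo para path and a charge of -0.12 e on C2. The endo meta one shows a charge of -0.21 e on C6 at the transition state of the endo meta path and a charge of -0.13 e on C2. The endo para one carries a charge of -0.23 e on C6 at the transition state of the endo para path and a charge of -0.12 e on C2.

Now the energies. As a convention, energies are given in electronic energy at ωB97M-V/def2-TZVP//B3LYP-D3(BJ)/def2-SVP in the gas phase, unless something else is named, and a barrier is counted from the separated molecules. The four barriers stand as follows, in rising order of the barrier in electronic energy above the separated molecules at ωB97M-V/def2-TZVP//B3LYP-D3(BJ)/def2-SVP in the gas phase: the endo para path, 15.2 kcal/mol, and the exo meta path, 15.8 kcal/mol, and the exo para path, 15.9 kcal/mol, about the same; the endo meta path, 17.0 kcal/mol. The series spans a range of 1.8 kcal/mol between the lowest and the highest value of the barrier in electronic energy above the separated molecules at ωB97M-V/def2-TZVP//B3LYP-D3(BJ)/def2-SVP in the gas phase in the series. Within the endo pair, the barrier in electronic energy above the separated molecules at ωB97M-V/def2-TZVP//B3LYP-D3(BJ)/def2-SVP in the gas phase of the endo meta path lies 1.8 kcal/mol above that of the endo para path. Within the para pair, the barrier in electronic energy above the separated molecules at ωB97M-V/def2-TZVP//B3LYP-D3(BJ)/def2-SVP in the gas phase of the exo para path and that of the endo para path lie 0.7 kcal/mol apart, which counts as about the same. The products are set side by side as well, in rising order of the reaction energy in electronic energy between the separate, relaxed molecules of the two sides at ωB97M-V/def2-TZVP//B3LYP-D3(BJ)/def2-SVP in the gas phase: the endo para path, -33.1 kcal/mol, and the exo meta path, -32.7 kcal/mol, and the endo meta path, -32.6 kcal/mol, and the exo para path, -32.3 kcal/mol, about the same.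

What sets the transition states apart? The evenness of the two new bonds is one descriptor available, and the computed values stand in rising order of the synchronicity at the transition state: the endo para path, 0.79, and the exo para path, 0.83, about the same; the endo meta path, 0.89, and the exo meta path, 0.90, about the same. For one path the calculation also resolves the two new bonds: C1-C2 is further along than C9-C6 at the transition state of the endo para path.

The barriers at the level of the geometries can be read beside those given above. The exo meta path has a barrier on the exo meta path of 10.3 kcal/mol in electronic energy above the separated molecules at B3LYP-D3(BJ)/def2-SVP in the gas phase. The exo para path has a barrier on the exo para path of 10.1 kcal/mol in electronic energy above the separated molecules at B3LYP-D3(BJ)/def2-SVP in the gas phase. The endo meta path shows a barrier on the endo meta path of 11.0 kcal/mol in electronic energy above the separated molecules at B3LYP-D3(BJ)/def2-SVP in the gas phase. The endo para path comes to a barrier on the endo para path of 9.3 kcal/mol in electronic energy above the separated molecules at B3LYP-D3(BJ)/def2-SVP in the gas phase.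

There remains the verdict. For the pair that differs in both pairing and shape, the barrier in electronic energy above the separated molecules at ωB97M-V/def2-TZVP//B3LYP-D3(BJ)/def2-SVP in the gas phase of the exo meta path and that of the endo para path lie 0.6 kcal/mol apart, which counts as about the same. On what is shown, the endo para path and the exo meta path lie too close to name a winner.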